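The question is which bonds change in `N[C:2](N)([NH2:5])[C@H:4](N)[OH:1]>>N[C:2](N)([OH:1])[CH:4](N)[NH2:5]`, and what barrier the calculation gives for that step. In the reactant, two neighbouring carbons are joined directly: C2 carries three amino groups, one of them N5, and C4 carries a hydrogen, an amino group and the hydroxyl group with O1. In this step a carbon-nitrogen bond forms, a carbon-oxygen bond forms, a carbon-nitrogen bond breaks and a carbon-oxygen bond breaks; the steps of its class, steps that start from one molecule, taken from two public data sets and computed anew, all share this pattern of bonds between the same elements. The sorting looks at the changing bonds and at which of them share an atom, at nothing beyond in the molecule; the members hold up to 10 non-hydrogen atoms. C4 is a stereocentre in the reactant, with four different substituents, and C2 bears no oxygen there. The nitrogen N5 is bonded to C2 and the oxygen O1 to C4, and the reacting atoms are these four: C2, C4, N5 and O1. C4-O1 breaks and C2-N5 breaks; C4-N5 forms and C2-O1 forms. The reacting atoms form a ring of four atoms at the saddle point. In the product, new bonds place the hydroxyl group with O1 on C2, beside two amino groups, and the amino group with N5 on C4, which now bears two amino groups and a hydrogen. With two amino groups on it, C4 is no stereocentre in the product. The geometries come from B3LYP-D3(BJ)/def2-SVP; the barriers, electronic energies in the gas phase, count from the minimum at the reactant end of the path. This step's barrier is 79.4 kcal/mol at B3LYP/def2-SVP and 79.2 kcal/mol at B3LYP-D3(BJ)/def2-SVP: it moves by -0.2 kcal/mol. The class's own record, 107 steps computed alike: a median move of -0.2 kcal/mol, eight of ten from -0.8 kcal/mol to +0.3 kcal/mol: this step lies inside that span. A small median move, -0.2 kcal/mol: the allowance is what to mind; the barrier at B3LYP-D3(BJ)/def2-SVP of a next step computed alike is estimated by its barrier at B3LYP/def2-SVP with the class's median added, give or take 0.6 kcal/mol: eight of ten or more of the counted steps lay inside. Two distances for this step: 0.2 kcal/mol between its barriers at B3LYP/def2-SVP and at B3LYP-D3(BJ)/def2-SVP as they stand, 0.0 kcal/mol once the median is added (79.2 kcal/mol): the latter is within the allowance. The 107 steps counted include this step.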